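Drawn as `CS(=O)(=O)[CH-:3][N+:8](C)(C)[CH2:4][CH:6]=[CH2:9]>>CS(=O)(=O)[C@H:3]([CH2:9][CH:6]=[CH2:4])[N:8](C)C`, the reactant has a methylsulfonyl group and one hydrogen on C3, which carries a formal negative charge and is bonded to N8. N8 carries a formal positive charge, two methyl groups and an allyl chain. C4 is the methylene end of that chain, bonded to N8. C6 is its middle carbon, with one hydrogen, and C9 is its terminal methylene, double-bonded to C6.

As drawn, from left to right, this step is a [2,3]-sigmatropic rearrangement of an allylic sulfonium or ammonium ylide.

Which bonds change? C4-N8 breaks, and the allyl chain leaves the nitrogen at that end. C9-C3 forms, joining the other end of the chain to the carbon that bore the negative charge. C9-C6 drops to a single bond, and C6-C4 rises to a double bond.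

What is new in the product? It has no formal charges, and N8 is a neutral amine nitrogen. C3 bears the new methylene C9 and is drawn as a stereocentre of defined configuration. C4 is the terminal methylene of a vinyl group.

Gas phase, electronic energies, barriers from the reactant at its lowest located minimum; the geometries come from B3LYP-D3(BJ)/def2-SVP. This step's barrier reads 14.9 kcal/mol at M06-2X/def2-TZVP and 15.6 kcal/mol at ωB97M-V/def2-TZVP, a move by +0.7 kcal/mol. The moves of 67 steps computed alike in its class have the median +0.9 kcal/mol; eight of ten moves range from +0.5 kcal/mol to +1.5 kcal/mol: this step lies inside that span. On a next step computed alike the M06-2X/def2-TZVP barrier and the class's median together estimate the barrier that ωB97M-V/def2-TZVP would give, allowance 0.6 kcal/mol: in eight of ten cases or more a counted step stayed within the allowance. If nothing is added, this step's barrier at M06-2X/def2-TZVP is 0.7 kcal/mol off the one at ωB97M-V/def2-TZVP; the class's median added gives a sum of 15.8 kcal/mol, 0.2 kcal/mol away: within the allowance. The 67 steps counted include this step.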